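In `CC[S+]([CH-]c1ccoc1)CC` the sulfur carries a formal positive charge and three carbon groups. Two of them are ethyl groups. The third is a carbon with a formal negative charge, one hydrogen and a furan ring. That makes a positive centre and a negative centre directly bonded to each other, with the hydrogens of both ethyl groups close by in the drawing.

The labels pick out which ethyl group takes part: `CC[S+:6]([CH2:4][CH3:2])[CH-:1]c1ccoc1>>[CH2:2]=[CH2:4].CC[S:6][CH2:1]c1ccoc1`. C1 is the negatively charged carbon, S6 is the sulfur, C4 is the methylene end on the sulfur, and C2 is the methyl end that holds H2. The other ethyl group carries no label and stays on S6 from one side to the other.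

Reading across the arrow, H2-C1 forms, H2-C2 breaks and C4-S6 breaks, while C2-C4 rises to a double bond. The two carbons C2 and C4 leave as `C=C`. What remains is `CC[S:6][CH2:1]c1ccoc1`, in which C1 carries two hydrogens and the furan ring, and both formal charges are gone.

As drawn, from left to right, this step is an alpha',beta elimination of a free sulfonium ylide over five centres, the ylide carbon taking the beta hydrogen, giving an alkene and a sulfide.

The saddle point and the minima on both sides were optimised at B3LYP-D3(BJ)/def2-SVP. Every other level here is a single point on those geometries. Two questions are open. How high is the barrier, and what energy separates the two sides? Here the level is B3LYP-D3(BJ)/def2-SVP in the gas phase, energies are told in electronic energy and a barrier is measured from the reactant at its lowest located minimum, save where something else is named.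

For this transfer of H2 and loss of the ethene unit, the calculation finds a 14.9 kcal/mol barrier in electronic energy above the reactant at its lowest located minimum at B3LYP-D3(BJ)/def2-SVP in the gas phase. Across the whole step it has a reaction energy that comes to -20.7 kcal/mol in electronic energy between the separate, relaxed molecules of the two sides at B3LYP-D3(BJ)/def2-SVP in the gas phase.

How far do these numbers differ at another level, on those geometries? Take B3LYP/6-31G(d), which keeps the name of the functional and carries another basis set.

The single point there gives a 15.5 kcal/mol barrier in electronic energy above the reactant at its lowest located minimum at B3LYP/6-31G(d)//B3LYP-D3(BJ)/def2-SVP in the gas phase. For the two sides it yields a reaction energy that comes to -28.3 kcal/mol in electronic energy between the separate, relaxed molecules of the two sides at B3LYP/6-31G(d)//B3LYP-D3(BJ)/def2-SVP in the gas phase. With B3LYP-D3(BJ)/def2-SVP as the reference, B3LYP/6-31G(d)//B3LYP-D3(BJ)/def2-SVP moves the barrier, counted from the reactant at its lowest located minimum, by no more than 0.6 kcal/mol, in electronic energy in the gas phase: the two values count as about the same.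

What then of PBE0-D3(BJ)/def2-TZVP, whose name differs in both functional and basis set?

Its single point comes out as a 20.6 kcal/mol barrier in electronic energy above the reactant at its lowest located minimum at PBE0-D3(BJ)/def2-TZVP//B3LYP-D3(BJ)/def2-SVP in the gas phase. For the two sides it yields a reaction energy that comes to -13.8 kcal/mol in electronic energy between the separate, relaxed molecules of the two sides at PBE0-D3(BJ)/def2-TZVP//B3LYP-D3(BJ)/def2-SVP in the gas phase. With B3LYP-D3(BJ)/def2-SVP as the reference, PBE0-D3(BJ)/def2-TZVP//B3LYP-D3(BJ)/def2-SVP gives a barrier, counted from the reactant at its lowest located minimum, that is 5.7 kcal/mol higher, in electronic energy in the gas phase.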